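`C[S@@:1](=O)[O:9][CH2:2][C:3](C(=O)C(F)(F)F)=[CH2:7]`

Notes to self, straight off the drawing: S1 carries a methyl group, a doubly bonded oxygen and O9; O9 carries the methylene C2; next to C2 stands C3, which bears a trifluoroacetyl group and the terminal methylene C7: `C[S@@:1](=O)[O:9][CH2:2][C:3](C(=O)C(F)(F)F)=[CH2:7]>>C[S@:1](=O)([CH2:7][C:3](C(=O)C(F)(F)F)=[CH2:2])=[O:9]`. The step drawn here, read from left to right, is a [2,3] rearrangement of an allyl sulfinate to an allyl sulfone.

On the left side the molecule is an allyl sulfinate, and its sulfur S1 has three neighbours: the methyl carbon, the doubly bonded oxygen and O9. The allyl part runs from C2 through C3 to C7, with the carbon-carbon double bond between C3 and C7. On the right side the molecule is an allyl sulfone, and S1 has four neighbours: the methyl carbon, two doubly bonded oxygens and C7. New on the product side is C7-S1. Gone is C2-O9. O9-S1 rises to a double bond. C3-C2 rises to a double bond, and C7-C3 drops to a single bond. C2 is now the terminal methylene, and C7 is a methylene linking S1 to C3. At the transition state S1, O9, C2, C3 and C7 form a ring of five atoms.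

By reaction energy is meant the difference between the reactant and the product, each at its lowest located minimum; one set of geometries, optimised at B3LYP-D3(BJ)/def2-SVP, serves both levels; all energies are electronic energies in the gas phase. For this step the calculation gives a reaction energy of 3.1 kcal/mol at B3LYP-D3(BJ)/def2-SVP and of -11.5 kcal/mol at ωB97M-V/def2-TZVP: the reaction energy shifts by -14.6 kcal/mol; so the reaction energy changes sign with the level. Within the class, over 97 counted steps, the shift has its median at -14.6 kcal/mol; -15.5 kcal/mol to -13.5 kcal/mol holds eight of ten; this step is among those counted and lies inside that span. For a further step in this class, its reaction energy at B3LYP-D3(BJ)/def2-SVP less 14.6 kcal/mol stands for the one at ωB97M-V/def2-TZVP, allowing 1.1 kcal/mol, as far as that span reaches from the median; the margin tells how well the one level can stand in for the other in this class, not how accurate either is. On this step 3.1 kcal/mol less 14.6 kcal/mol gives -11.5 kcal/mol, which is the value computed at ωB97M-V/def2-TZVP to the tenth.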